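`COc1ccc([C@H:2]([CH:9]=[CH2:6])[S:7][C:8]#[N:5])cc1`

Consider the molecule at the reactant end of the path, with every bond as drawn. C2 is a stereocentre, and besides its hydrogen it carries three groups: a benzene ring with a methoxy group at the para position, a vinyl group made of C9 and C6, and the sulfur S7. S7 is joined to C8, and C8 is triple-bonded to N5. The atoms S7, C8 and N5 belong to the thiocyanate group. N5 stands at one end of a chain of six atoms, N5, C8, S7, C2, C9, C6, and the terminal methylene carbon C6 stands at the other.

The reaction as drawn is `COc1ccc([C@H:2]([CH:9]=[CH2:6])[S:7][C:8]#[N:5])cc1>>COc1ccc(/[CH:2]=[CH:9]\[CH2:6][N:5]=[C:8]=[S:7])cc1`.

Reading the two sides against each other, one bond appears and one goes: N5-C6 forms and S7-C2 breaks. The other bonds of the chain change their order as drawn: C8-S7 rises to a double bond, C2-C9 rises to a double bond, N5-C8 drops to a double bond and C9-C6 drops to a single bond. In the structure on the right, the sulfur is terminal, and C2 is a member of a carbon-carbon double bond that bears the ring. As drawn, from left to right, this step is a [3,3]-sigmatropic rearrangement of an allylic cyanate or thiocyanate to an isocyanate or isothiocyanate.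

What the structures leave open can be put as questions. How high is the barrier? Does the path run in one stage or in several? Where along the path does the transition state lie? And do N5-C6 and S7-C2 change together or one after the other?

The two bonds are followed here by length and bond order, and by bond order is meant the Wiberg bond order in the IAO basis, by charge the IAO charge. For the energies, barriers are counted from the minimum at the reactant end of the path; unless something else is named they are given in electronic energy, in the gas phase, at B3LYP-D3(BJ)/def2-SVP.

Two atom pairs are the ones to watch along the path: S7 with C2, in the middle of the chain, and N5 with C6, at its two ends. On the computed path, 25% into the stretch of the path in which the bonds change, the electronic energy at B3LYP-D3(BJ)/def2-SVP in the gas phase stands at 12.5 kcal/mol above the minimum at the reactant end of the path; N5-C6 is 2.72 Å long (bond order 0.06), S7-C2 is 2.40 Å long (0.51).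

The next place to look is the top of the climb, where the reacting atoms form a ring of six atoms. The transition state lies at 53% of the stretch of the path in which the bonds change, and judged by how far the bond changes have come, the transition state is central. The path runs in one stage. The transition state carries a 15.2 kcal/mol barrier in electronic energy above the minimum at the reactant end of the path at B3LYP-D3(BJ)/def2-SVP in the gas phase. Beside it stands a 26.0 kcal/mol barrier in electronic energy above the minimum at the reactant end of the path at ωB97M-V/def2-TZVP//B3LYP-D3(BJ)/def2-SVP in the gas phase.

The remaining question is the order of the two bonds. Along the path N5-C6 lags behind S7-C2. The calculation marks the midpoint of each bond's change: S7-C2 is half changed at 31% of the stretch of the path in which the bonds change, and N5-C6 is half changed at 68% of that stretch.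

The same two atom pairs are worth a second look on the far side of the transition state. 75% into the stretch of the path in which the bonds change, the electronic energy at B3LYP-D3(BJ)/def2-SVP in the gas phase stands at 8.2 kcal/mol above the minimum at the reactant end of the path; N5-C6 is 1.77 Å long (bond order 0.67), S7-C2 is 2.97 Å long (0.06). At 75% of that stretch the path is not yet at its end: the energy there lies 22.5 kcal/mol above the minimum at the product end of the path. The calculation gives a -14.3 kcal/mol reaction energy in electronic energy between the minima at the two ends of the path at B3LYP-D3(BJ)/def2-SVP in the gas phase. On the same geometries the more reliable ωB97M-V/def2-TZVP puts this step's reaction energy about 9 kcal/mol higher than B3LYP-D3(BJ)/def2-SVP does, which would make it about -5 kcal/mol.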